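`C[B:4](C)[C@H:1]1[CH:3]=[CH:8][CH:7]=[C:2]1c1cccc(Cl)c1`

In the reactant, a boron atom carrying two methyl groups sits on C1, a ring carbon that also holds one hydrogen. The two ring neighbours of C1 differ: C2 bears a phenyl ring with chlorine at a meta position, and C3 bears one hydrogen.

The step as drawn is `C[B:4](C)[C@H:1]1[CH:3]=[CH:8][CH:7]=[C:2]1c1cccc(Cl)c1>>C[B:4](C)[C@@H:3]1[CH:1]=[C:2](c2cccc(Cl)c2)[CH:7]=[CH:8]1`.

As drawn, from left to right, this step is a [1,5]-sigmatropic shift of a boryl group around a cyclopentadiene ring.

B4-C3 forms and B4-C1 breaks. In the drawing, C1-C2 and C8-C7 each rise to a double bond, while C3-C8 and C7-C2 each drop to a single bond. How high is the saddle point between the two ends of this path?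

Barriers are counted from the reactant at its lowest located minimum; unless something else is named they are given in electronic energy, in the gas phase, at ωB97M-V/def2-TZVP//B3LYP-D3(BJ)/def2-SVP. The step has a barrier of 4.0 kcal/mol in electronic energy above the reactant at its lowest located minimum at ωB97M-V/def2-TZVP//B3LYP-D3(BJ)/def2-SVP in the gas phase.

What becomes of this number as the bare electronic energy gives way to other kinds of energy? Zero-point energy enters next, and the step then has a barrier of 3.8 kcal/mol in electronic energy with zero-point energy above the reactant at its lowest located minimum at ωB97M-V/def2-TZVP//B3LYP-D3(BJ)/def2-SVP in the gas phase. The enthalpy comes as a barrier of 3.3 kcal/mol in enthalpy above the reactant at its lowest located minimum at ωB97M-V/def2-TZVP//B3LYP-D3(BJ)/def2-SVP in the gas phase. Free energy brings a barrier of 4.7 kcal/mol in free energy (harmonic, 1 atm) above the reactant at its lowest located minimum at ωB97M-V/def2-TZVP//B3LYP-D3(BJ)/def2-SVP in the gas phase.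

How much do the soft vibrations matter? The treatment of low modes after Grimme places the entropy of each vibration between that of a harmonic oscillator and that of a free rotor, the closer to the rotor the softer the vibration, and it leaves zero-point energy and enthalpy harmonic. With this treatment the step has a barrier of 4.4 kcal/mol in free energy (low modes after Grimme, 1 atm) above the reactant at its lowest located minimum at ωB97M-V/def2-TZVP//B3LYP-D3(BJ)/def2-SVP in the gas phase.

And the standard state? Changing it gives a barrier of 4.7 kcal/mol in free energy (harmonic, 1 M) above the reactant at its lowest located minimum at ωB97M-V/def2-TZVP//B3LYP-D3(BJ)/def2-SVP in the gas phase. The same change with the Grimme treatment gives a barrier of 4.4 kcal/mol in free energy (low modes after Grimme, 1 M) above the reactant at its lowest located minimum at ωB97M-V/def2-TZVP//B3LYP-D3(BJ)/def2-SVP in the gas phase.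

From where else can the count begin? The reactant end of the path offers a starting point of its own. From there the step has a barrier of 3.8 kcal/mol in electronic energy above the minimum at the reactant end of the path at ωB97M-V/def2-TZVP//B3LYP-D3(BJ)/def2-SVP in the gas phase.

Where does the step lead?

The path shows a reaction energy of 1.5 kcal/mol in electronic energy between the minima at the two ends of the path at ωB97M-V/def2-TZVP//B3LYP-D3(BJ)/def2-SVP in the gas phase.

The step shows a reaction energy of 2.5 kcal/mol in electronic energy between the minima at the two ends of the path at B3LYP-D3(BJ)/def2-SVP in the gas phase.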